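`[CH:6]#[N+:3][CH2-:7].C/[CH:2]=[CH:1]/C>>C[C@@H:2]1[CH:6]=[N:3][CH2:7][C@H:1]1C`

`[CH:6]#[N+:3][CH2-:7].COB(OC)/[CH:1]=[CH:2]/C>>COB(OC)[C@@H:1]1[CH2:7][N:3]=[CH:6][C@H:2]1C`

Each of the two reactions drawn here, read from left to right, is a 1,3-dipolar cycloaddition of a nitrile ylide to an alkene.

The two structures differ in the group on C1: a methyl group in the methyl member, and in the dimethoxyboryl member a dimethoxyboryl group, a boron atom that bears two methoxy groups and is bonded directly to C1. C1 is itself a reacting atom: it gains a bond to C7. The nitrile ylide is the same molecule in both members. Its C6 carries one hydrogen and is triple-bonded to the positively charged N3, and N3 is bonded to the negatively charged methylene carbon C7. Each alkene has a double bond between C1 and C2, with the group on C1 trans to a methyl group on C2; this methyl group is present in both members. In both reactions two bonds form, C6-C2 and C7-C1, and no bond breaks. C2-C1 drops to a single bond, and the link between C6 and N3 is drawn as a double bond in the products. Each product is a five-membered ring of one nitrogen and four carbons, a cyclic imine. Its ring runs from C1 through C2, C6, N3 and C7 back to C1. The methyl member's product has methyl groups on C1 and C2; the dimethoxyboryl member's product has the dimethoxyboryl group on C1 and a methyl group on C2.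

The energies at both levels rest on the geometries optimised at B3LYP-D3(BJ)/def2-SVP; which barrier is the lower is said only for gaps over 1.0 kcal/mol; electronic energy and the gas phase apply to every barrier here; for either member a barrier is the height above the separated molecules. The methyl member's barrier stands at 10.8 kcal/mol and the dimethoxyboryl member's at 3.9 kcal/mol at M06-2X/def2-TZVP; the dimethoxyboryl member's is the lower by 6.9 kcal/mol. At ωB97M-V/def2-TZVP the calculation gives 10.5 kcal/mol for the methyl member and 3.7 kcal/mol for the dimethoxyboryl member, a gap of 6.8 kcal/mol with the dimethoxyboryl member as the lower. The change from M06-2X/def2-TZVP to ωB97M-V/def2-TZVP moves the methyl member's barrier by -0.3 kcal/mol and the dimethoxyboryl member's by -0.2 kcal/mol; taken as the dimethoxyboryl member's barrier less the methyl member's, the gap is -6.9 kcal/mol at M06-2X/def2-TZVP and -6.8 kcal/mol at ωB97M-V/def2-TZVP, a move of 0.1 kcal/mol. Taking the counted pairs of the class together, 72 pairs of 93 reactions, the median size of a barrier's move is 0.3 kcal/mol, that of a gap's move 0.2 kcal/mol; 0.4 kcal/mol or less is the move of eight gaps in ten; among the 62 pairs with a called gap at M06-2X/def2-TZVP the order is the same at ωB97M-V/def2-TZVP for 59, the other way round for none and too close to call for 3; this pair is one of those counted. When a further pair of the class is taken up, the gap at M06-2X/def2-TZVP stands for the gap at ωB97M-V/def2-TZVP, give or take 0.4 kcal/mol in eight cases of ten; against a gap's 0.2 kcal/mol, a barrier's own median move is 0.3 kcal/mol: more, but not twice as much; these numbers leave aside how near either level comes to the truth. This pair's own move of the gap, 0.1 kcal/mol, lies within the 0.4 kcal/mol that covers eight cases of ten; the pair's order holds: the dimethoxyboryl member has the lower barrier at M06-2X/def2-TZVP and at ωB97M-V/def2-TZVP.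

How often such an estimate holds was counted on some computed cases of the class; for further cases it may hold less often.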